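`[RhH:5]<-1(<-[C-:4]#[O+])(<-[P](C(C)C)(C(C)C)C(C)C)(<-[CH2:1]=[CH:2]1C[C@H](C[C@H]1C(=CC[C@@H]2[C@]1(C)CCCC2(C)C)C)OS(=O)(O)=O)<-[C-]#[O+]`

A terminal alkene, C1-C2, is held side-on at Rh5 beside the hydride H5; its carbon chain bears a hydrogen sulfate ester and ends at a fused bicyclic hydrocarbon with methyl groups and a ring alkene of its own: `[RhH:5]<-1(<-[C-:4]#[O+])(<-[P](C(C)C)(C(C)C)C(C)C)(<-[CH2:1]=[CH:2]1C[C@H](C[C@H]1C(=CC[C@@H]2[C@]1(C)CCCC2(C)C)C)OS(=O)(O)=O)<-[C-]#[O+]>>[Rh:5](<-[P](C(C)C)(C(C)C)C(C)C)(<-[C-]#[O+])(<-[C-:4]#[O+])[C@@H:2]([CH3:1])C[C@@H](OS(O)(=O)=O)C[C@@H]1[C@]2(CCCC(C)(C)[C@@H]2CC=C1C)C`. The neural network potential OrbMol v2 yielded energies and structures. Arrows mark ligand atoms that lend electrons to the metal, and arrows from neighbouring carbons stand together for one side-on hold. At the start Rh5 carries triisopropylphosphine and two carbon monoxide ligands, and the hydride and the alkene fill the remaining sites. The change drawn is an insertion of an alkene into a rhodium-hydrogen bond that gives the branched alkyl. As drawn, C1-H5 forms, and Rh5-H5 and Rh5-C1 break. C2 keeps its link to the metal and becomes the alkyl carbon, C1 ends as a methyl group, and the ester and the bicyclic core stay as drawn. The phosphine and both carbonyl ligands remain on the metal throughout.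

The drawing leaves several matters open. How does the alkene stand relative to the bond it must enter? The alkene starts turned across the bond from Rh5 to H5 and must line up on the way. How many arrangements around the metal enter the account? One arrangement of the ligands was computed. How far has the hydrogen travelled when the top of the path is reached? Rh5-H5 passes from 1.56 Å at the start to 1.62 Å at the saddle. At the saddle point C1-H5 is 1.59 Å, at the end 1.09 Å. How do the alkene carbons sit on the metal at that point? Rh5-C1 is 2.25 Å at the transition state, and Rh5-C2 measures 2.12 Å at the saddle. At the saddle point C2-C1 measures 1.43 Å; it is 1.40 Å at the start and 1.54 Å at the end. What shape does the four-centred core of the step take? The angle C2-Rh5-H5 is 76° in the transition structure, and the angle Rh5-H5-C1 measures 89° in the transition state. The carbonyl carbon C4 stays attached on the way: Rh5-C4 is 1.92 Å at the start and 1.96 Å at the transition state.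

OrbMol v2 aims to copy ωB97M-V/def2-TZVPD; a small network taught at that level on like steps corrected its electronic energies. The electronic energies hold no zero-point energy, and a hydrogen moves in this step. Gas-phase electronic energy is meant, counted from the starting minimum. The step requires a climb of 14.0 kcal/mol to the saddle point. One starting conformer lies behind the barrier. The end lies 3.9 kcal/mol below the start, and the profile then gives 17.9 kcal/mol for the reverse step.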